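How does `CC(C)/[N:6]=[C:2](\C)[CH-:8][N+:5]#[C:9]C>>CC(C)[n:6]1[c:9](C)[n:5][cH:8][c:2]1C` get from an open chain to a ring, which bonds change on the way, and how far does its barrier move between two kinds of calculation?

The step drawn here, read from left to right, is a ring closure of a C-imidoyl nitrile ylide to an imidazole.

The bond to be made is C9-N6, between the nitrile carbon and the imine nitrogen. As drawn, nothing is broken outright: the other three bonds on our list, C9-N5, C2-N6 and C8-C2, change their order. Let us take the atoms one by one along the chain of the reactant. C9 carries a methyl group and is triple-bonded to N5. N5 bears the formal positive charge and has a single bond to C8. C8 carries one hydrogen and bears the formal negative charge. C8 is singly bonded to C2, which carries a methyl group and is double-bonded to N6. N6 carries the isopropyl group. So the five atoms C9, N5, C8, C2 and N6 make an open chain, with C9 at one end and N6 at the other.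

Now the changes, bond by bond. C9-N6 forms and closes the chain. C9-N5 drops to a double bond. C2-N6 drops to a single bond. C8-C2 rises to a double bond. What is new in the product is a five-membered ring, neutral as drawn, in which N6 keeps its isopropyl group, C9 and C2 keep their methyl groups, C8 keeps its hydrogen, and N5 bears no substituent.

On geometries from B3LYP-D3(BJ)/def2-SVP throughout: electronic energies in the gas phase, with barriers from the reactant at its lowest located minimum. -1.9 kcal/mol: by so much this step's barrier moves from M06-2X/def2-TZVP, 2.7 kcal/mol, to ωB97M-V/def2-TZVP, 0.8 kcal/mol. In its class, 40 steps computed alike, the same change comes to -1.4 kcal/mol in the median and to between -1.9 kcal/mol and +1.0 kcal/mol in eight of ten: this step lies at the lower edge of that span. A next step of this class computed alike: its barrier at M06-2X/def2-TZVP plus the class's median, give or take 2.4 kcal/mol, is what to expect at ωB97M-V/def2-TZVP: it held in eight of ten or more of these steps. This step's own sum, 1.3 kcal/mol, misses its barrier at ωB97M-V/def2-TZVP by 0.5 kcal/mol: within the allowance; without the median added the miss is 1.9 kcal/mol; this step is one of the 40 steps counted.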